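`C[C:7](C)=[CH2:5].Fc1cc(F)cc([C:4](=[O:8])[O:6][OH:9])c1>>C[C:7]1(C)[CH2:5][O:9]1.Fc1cc(F)cc([C:4]([OH:8])=[O:6])c1`

`C[C:7](Cl)=[CH2:5].Fc1cc(F)cc([C:4](=[O:8])[O:6][OH:9])c1>>C[C@:7]1(Cl)[CH2:5][O:9]1.Fc1cc(F)cc([C:4]([OH:8])=[O:6])c1`

Read from left to right, both reactions drawn here are of one class: each is an epoxidation of an alkene by a peracid (the Prilezhaev reaction).

Both reactions use the same oxidant, a peracid whose aromatic ring carries two fluorine atoms. In both, the alkene has a methylene end, C5, double-bonded to C7. In the peracid, C4 carries the carbonyl oxygen O8 and the peroxide oxygen O6, which is bonded to O9, and H9 sits on O9.

The bond changes are the same in the methyl member and the chloro member. O9 ends up on both alkene carbons: C5-O9 forms, and C7-O9 forms. O9-O6 breaks, and O9-H9 breaks. H9 ends up on the carbonyl oxygen, where H9-O8 forms. That makes three bonds formed and two broken. In the alkene, C5-C7 drops to a single bond. On the peracid side, O6-C4 rises to a double bond and C4-O8 drops to a single bond.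

The one change between the two reactions is on C7. In the methyl member, C7 carries two methyl groups. In the chloro member, C7 carries one methyl group and, in place of the other, a chlorine atom. The changed group therefore sits directly on C7, one of the two carbons that bond to O9.

Each reaction gives an epoxide and a carboxylic acid. The epoxide ring has three atoms, two carbons and one oxygen. The methyl member's epoxide has two methyl groups on one ring carbon, and the chloro member's has a methyl group and a chlorine atom there. The acid keeps the two fluorine atoms on its ring and is the same in both reactions.

A barrier means, for both members, the height above the separated molecules; the geometries come from B3LYP-D3(BJ)/def2-SVP for both levels; no lower barrier is named where the two lie within 1.0 kcal/mol; all barriers here are electronic energies in the gas phase.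

The barriers at B3LYP-D3(BJ)/def2-SVP are 8.6 kcal/mol for the methyl member and 12.1 kcal/mol for the chloro member: the methyl member has the lower barrier, by 3.5 kcal/mol.

At ωB97M-V/def2-TZVP the barrier is 18.8 kcal/mol for the methyl member and 23.8 kcal/mol for the chloro member; the gap is 5.0 kcal/mol, and the lower barrier is the methyl member's.

With the change of level the methyl member's barrier moves by +10.2 kcal/mol and the chloro member's by +11.7 kcal/mol; with its sign, as the chloro member's barrier less the methyl member's, the gap reads +3.5 kcal/mol and then +5.0 kcal/mol: a move of 1.5 kcal/mol.

Taking the counted pairs of the class together, 474 pairs of 397 reactions, the same change of level moves a barrier by 11.5 kcal/mol in the median and a pair's gap by 0.7 kcal/mol, sizes without sign; eight of ten gaps move by 1.3 kcal/mol or less; where the gap is called at B3LYP-D3(BJ)/def2-SVP, in 354 pairs, the order holds at ωB97M-V/def2-TZVP in 334, turns in 2 and is too close to call in 18; this pair is among those counted.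

If a further pair of this class is in question, the estimate of the gap at ωB97M-V/def2-TZVP is the gap at B3LYP-D3(BJ)/def2-SVP, to within 1.3 kcal/mol in eight cases of ten; a single barrier is another matter: its median move, 11.5 kcal/mol, is at least twice the gap's, 0.7 kcal/mol; the 1.3 kcal/mol comes from the spread of the gaps' moves and says nothing of the error of either level.

With 1.5 kcal/mol, the move of this pair's gap lies beyond the allowance of 1.3 kcal/mol; the methyl member has the lower barrier at B3LYP-D3(BJ)/def2-SVP and at ωB97M-V/def2-TZVP alike: the order holds.

How often such an estimate holds was counted on some computed cases of the class; for further cases it may hold less often.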